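`Fc1cccc([N:3]=[N+:2]=[N-:8])c1.[CH2:5]=[CH2:7]`

Five atoms make up the ring in which the bonds change: N3, N2 and N8 of the azide chain, and C5 and C7 of the alkene. The step as drawn is `Fc1cccc([N:3]=[N+:2]=[N-:8])c1.[CH2:5]=[CH2:7]>>Fc1cccc([N:3]2[N:2]=[N:8][CH2:7][CH2:5]2)c1`.

The step drawn here, read from left to right, is a 1,3-dipolar cycloaddition of an azide to an alkene.

Reading the two sides against each other, two bonds form, N3-C5 and N8-C7. C5-C7 drops to a single bond, and N3-N2 drops to a single bond. N3 carries the fluorinated benzene ring and stays bonded to it. The new ring holds three nitrogens and two carbons.

What stays open is the climb to the saddle point between the two sides. How high is it? From where is it counted? Does one saddle point give one number at every level?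

Take the height first. Throughout this text, unless something else is named, barriers are counted from the separated molecules and given in electronic energy, in the gas phase, at ωB97M-V/def2-TZVP//B3LYP-D3(BJ)/def2-SVP. For the two molecules coming in from apart, the calculation arrives at a barrier that comes to 19.0 kcal/mol above the separated molecules, in electronic energy at ωB97M-V/def2-TZVP//B3LYP-D3(BJ)/def2-SVP in the gas phase.

Is that the only possible start of the count? The azide and the alkene also form a complex, and this minimum at the reactant end of the path is a starting point of its own. From there, the same saddle point carries a barrier that comes to 22.1 kcal/mol above the complex of the two partners, in electronic energy at ωB97M-V/def2-TZVP//B3LYP-D3(BJ)/def2-SVP in the gas phase.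

How far apart do the two zeros lie at the level of the geometries? Counted from the complex of the two partners the barrier in electronic energy at B3LYP-D3(BJ)/def2-SVP in the gas phase is 4.0 kcal/mol higher than counted from the separated molecules. Keep basis-set superposition in mind: with a double-zeta basis, partners that sit close use each other's basis functions, so the complex and the saddle point both come out a few kcal/mol too low relative to the separated molecules.

What happens when the geometries stay and the level changes? Level after level on the same structures (the saddle point and the minima on both sides, from B3LYP-D3(BJ)/def2-SVP), the barrier in electronic energy above the separated molecules in the gas phase reads 12.8 kcal/mol at B3LYP-D3(BJ)/def2-SVP, 18.2 kcal/mol at M06-2X/6-311+G(d,p), 12.4 kcal/mol at PBE0-D3(BJ)/def2-SVP, 20.2 kcal/mol at ωB97X-D/def2-TZVP and 19.0 kcal/mol at ωB97M-V/def2-TZVP.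

Each shift starts from the level of the geometries. In the first pairing, from B3LYP-D3(BJ)/def2-SVP to M06-2X/6-311+G(d,p)//B3LYP-D3(BJ)/def2-SVP the barrier, counted from the separated molecules, rises by 5.4 kcal/mol; both barriers are in electronic energy in the gas phase. In the second pairing, from B3LYP-D3(BJ)/def2-SVP to PBE0-D3(BJ)/def2-SVP//B3LYP-D3(BJ)/def2-SVP the barrier, counted from the separated molecules, moves by 0.4 kcal/mol: the two values count as about the same; both barriers are in electronic energy in the gas phase. In the third pairing, from B3LYP-D3(BJ)/def2-SVP to ωB97X-D/def2-TZVP//B3LYP-D3(BJ)/def2-SVP the barrier, counted from the separated molecules, rises by 7.4 kcal/mol; both barriers are in electronic energy in the gas phase.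

Where does the step lead? It ends at the ring `Fc1cccc(N2CCN=N2)c1`.

The step has a -25.8 kcal/mol reaction energy between the minima at the two ends of the path, in electronic energy at B3LYP-D3(BJ)/def2-SVP in the gas phase.

The path shows a -28.6 kcal/mol reaction energy between the minima at the two ends of the path, in electronic energy at ωB97M-V/def2-TZVP//B3LYP-D3(BJ)/def2-SVP in the gas phase.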